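In the diene `[CH2:8]=[CH:6]/[CH:2]=[CH:3]/SC` a methylthio group sits on C3, one end of the four-carbon chain C3, C2, C6, C8; the other end, C8, is a plain methylene. In `[CH2:5]=[CH:1]C(=O)N(C)C` the dimethylamide group sits on C1, and C5 is the unsubstituted end of the double bond. The whole step is `CS/[CH:3]=[CH:2]/[CH:6]=[CH2:8].CN(C)C(=O)[CH:1]=[CH2:5]>>CS[C@H:3]1[CH:2]=[CH:6][CH2:8][C@H:1](C(=O)N(C)C)[CH2:5]1`.

Which bonds must change? C8-C1 forms and C3-C5 forms. C6-C2 rises to a double bond, while C8-C6, C2-C3 and C1-C5 each drop to a single bond. The reacting atoms form a ring of six atoms at the transition state, which is exo and has the amide carbonyl group s-cis to the C1-C5 double bond.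

How high should the climb be? The forecaster reasoned that the nitrogen lone pair feeds into the carbonyl group, so that the amide would make the alkene only mildly electron-poor. It thought that the sulfur donor on the diene would make up for part of this. The forecaster concluded that the barrier should lie somewhat under that of an unactivated diene with a simple acrylic partner. For the reaction energy, the forecaster argued that two pi bonds would be traded for two sigma bonds, and it expected the substituents to take away only slightly from that release.

An energy needs its convention: barriers are counted from the separated molecules; unless something else is named they are given in electronic energy, in the gas phase, at ωB97M-V/def2-TZVP//B3LYP-D3(BJ)/def2-SVP. The saddle point then stands at a 15.7 kcal/mol barrier in electronic energy above the separated molecules at ωB97M-V/def2-TZVP//B3LYP-D3(BJ)/def2-SVP in the gas phase. On that height, the blind forecast of 19.5 kcal/mol for the barrier in electronic energy above the separated molecules at ωB97M-V/def2-TZVP//B3LYP-D3(BJ)/def2-SVP in the gas phase lies 3.8 kcal/mol over the calculated value. The blind forecast of -36.0 kcal/mol for the reaction energy in electronic energy between the separate, relaxed molecules of the two sides at ωB97M-V/def2-TZVP//B3LYP-D3(BJ)/def2-SVP in the gas phase lies 10.7 kcal/mol over the calculated value.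

What becomes of the same saddle point in other kinds of energy? With vibrations counted at rest, going from electronic energy to electronic energy with zero-point energy at B3LYP-D3(BJ)/def2-SVP in the gas phase raises the barrier, counted from the separated molecules, by 2.2 kcal/mol. In the thermal step, going from electronic energy to enthalpy at B3LYP-D3(BJ)/def2-SVP in the gas phase raises the barrier, counted from the separated molecules, by 1.1 kcal/mol. Next comes the free energy, where the calculation finds a 32.4 kcal/mol barrier in free energy (harmonic, 1 atm) above the separated molecules at ωB97M-V/def2-TZVP//B3LYP-D3(BJ)/def2-SVP in the gas phase.

How are the soft vibrations handled? In the treatment after Grimme each vibration's entropy lies between that of a harmonic oscillator and that of a free rotor, closer to the rotor the softer the vibration, while zero-point energy and enthalpy stay harmonic. Treated this way, the step has a 32.6 kcal/mol barrier in free energy (low modes after Grimme, 1 atm) above the separated molecules at ωB97M-V/def2-TZVP//B3LYP-D3(BJ)/def2-SVP in the gas phase.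

Which standard state is meant? With harmonic modes throughout, the other standard state leaves a 30.5 kcal/mol barrier in free energy (harmonic, 1 M) above the separated molecules at ωB97M-V/def2-TZVP//B3LYP-D3(BJ)/def2-SVP in the gas phase.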